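`C[C:9](C)=[N:2]/[CH:1]=[C:3](/C)N`

Student: What does swapping the hydrogen on C3 for a methyl group do to the height of the barrier in this ring closure?

Tutor: Start with the drawn structures. The methyl member is `C[C:9](C)=[N:2]/[CH:1]=[C:3](/C)N` and it closes to `C[C:9]1(C)[N:2]=[CH:1][C:3]1(C)N`; the hydrogen member is `C[C:9](C)=[N:2]/[CH:1]=[CH:3]\N` and it closes to `C[C:9]1(C)[N:2]=[CH:1][CH:3]1N`. In both, C9 carries two methyl groups and C3 carries an amino group. The chain runs from C9 through N2 and C1 to C3, and the reacting atoms make a ring of four. The new bond C3-C9 forms. C9-N2 drops to a single bond, C1-N2 rises to a double bond, and C3-C1 drops to a single bond. The group that varies sits on C3 itself, an atom that takes on a bond.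

From the structures alone, a forecaster reasoned as follows. It reasoned that with hydrogen on C3 the approach to C9 should be open. With methyl on C3, the forecaster argued that the new bond would join two carbons with four carbon or nitrogen neighbours each across a small ring. The forecaster pictured the methyl group brushing against the pair of methyl groups on C9 as the ends turn toward each other. It thought that the methyl group would also stabilise the starting alkene, and that this stabilisation would be given up on the way to the top. The methyl member was expected to pay a penalty.

Now the energies, and a word on convention: what follows is electronic energy at ωB97M-V/def2-TZVP on geometries from B3LYP-D3(BJ)/def2-SVP in the gas phase wherever nothing else is named, with each barrier counted from the minimum at the reactant end of the path. For the pair, the calculation gives that the barrier in electronic energy above the minimum at the reactant end of the path at ωB97M-V/def2-TZVP//B3LYP-D3(BJ)/def2-SVP in the gas phase of the methyl member lies 1.8 kcal/mol below that of the hydrogen member. On the order of the two barriers: the blind forecast that the hydrogen member would have the lower barrier does not hold: the barrier in electronic energy above the minimum at the reactant end of the path at ωB97M-V/def2-TZVP//B3LYP-D3(BJ)/def2-SVP in the gas phase for the hydrogen member, 53.4 kcal/mol, is higher than that for the methyl member, 51.6 kcal/mol. On the size of the gap: the blind forecast of 2.0 kcal/mol for the gap by which the hydrogen member would lie below the other, both barriers taken in electronic energy above the minimum at the reactant end of the path at ωB97M-V/def2-TZVP//B3LYP-D3(BJ)/def2-SVP in the gas phase, came out 3.8 kcal/mol too large.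

Next look at each transition state, beginning with the bond at the changed carbon. As a note on terms, the bond orders are of Wiberg's kind, in the IAO basis, at B3LYP-D3(BJ)/def2-SVP. For the new bond, the calculation gives that the share of its change in bond order that C9-C3 has made at the transition state of the hydrogen member, 48%, and the share of its change in bond order that C3-C9 has made at the transition state of the methyl member, 47%, are about the same. On the position along the path, the transition state is central in both members. As to where the step ends, the calculation gives that the reaction energy in electronic energy between the minima at the two ends of the path at ωB97M-V/def2-TZVP//B3LYP-D3(BJ)/def2-SVP in the gas phase for the methyl member, 9.7 kcal/mol, is higher than that for the hydrogen member, 7.7 kcal/mol.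

The geometry's own level gives a 50.7 kcal/mol barrier in electronic energy above the minimum at the reactant end of the path at B3LYP-D3(BJ)/def2-SVP in the gas phase for the methyl member. Beside it stands a 52.3 kcal/mol barrier in electronic energy above the minimum at the reactant end of the path at B3LYP-D3(BJ)/def2-SVP in the gas phase for the hydrogen member.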